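Which bonds have to be made and which broken in `C1COC([C:7]2(C3OCCO3)[N:2]=[N:6][CH2:8][S:5]2)O1>>C1COC([C-:7](C2OCCO2)[S+:5]=[CH2:8])O1.[N:2]#[N:6]`: must C8-N6 and N2-C7 both go, and what do the atoms bear once they have?

As drawn, from left to right, this step is a loss of dinitrogen from a 2,5-dihydro-1,3,4-thiadiazole to a reactive thiocarbonyl ylide, which goes on to a thiirane in the Barton-Kellogg olefination.

Yes, C8-N6 and N2-C7 both break, and no pair of atoms that stood apart in the reactant is joined in the products. Start with the reactant, a five-membered ring that runs C7, N2, N6, C8, S5 and back to C7. N2 and N6 are linked by a double bond, and each has one single bond to a ring carbon: N2 to C7, N6 to C8. C8 is a methylene carbon with two hydrogens and a single bond to S5, the one sulfur atom, which also holds C7. C7 bears no hydrogen. Beyond the ring it carries two further five-membered rings, each with two oxygen atoms and a two-carbon bridge, and each attached through the carbon between its oxygens. The two bonds that break are the ones tying the nitrogen pair to the ring carbons, and the ring of C7, N2, N6, C8 and S5 opens. N6-N2 rises to a triple bond, in a separate molecule of dinitrogen. In the open chain left behind, C8-S5 rises to a double bond, S5 bears a formal positive charge and C7 a formal negative charge.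

One level throughout, B3LYP-D3(BJ)/def2-SVP, gas phase, geometries and harmonic frequencies included; in this class one molecule passes through the saddle point; each barrier is taken from the reactant at its lowest located minimum. The energy that vibrations keep at absolute zero, the zero-point energy, differs between starting point and saddle point: that difference is added to the electronic barrier. This step has an electronic barrier of 31.5 kcal/mol; with zero-point energy it stands at 29.2 kcal/mol: a correction of -2.3 kcal/mol. In the 36 steps counted for this class the median correction is -2.5 kcal/mol, four in five from -2.8 kcal/mol to -2.3 kcal/mol; this step's correction lies at the upper end of that range. A margin of 0.3 kcal/mol around the electronic barrier less 2.5 kcal/mol took in at least four in five of these steps: keep it for a further step. The rule's answer for this step is 29.0 kcal/mol, the calculated barrier 29.2 kcal/mol; they part by 0.2 kcal/mol: inside the margin.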